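Notes to self, azetine-type ring opening. The forecaster thought at once of a four-electron electrocyclic opening of a four-membered ring. What can be read off the drawing: the reactant `C/C=[C:2]1\[N:4]=[CH:5][CH:6]1C` has a ring of four atoms, C2, N4, C5 and C6. C2 carries an exocyclic ethylidene group and C6 carries a methyl group. In the product `CC=[C:2]=[N:4]/[CH:5]=[CH:6]/C` the ring is gone. C6-C2 breaks and no new bond forms. C5-C6 rises to a double bond, C5-N4 drops to a single bond, and N4-C2 rises to a double bond, so C2 ends up as the middle carbon of a cumulated unit.

On the barrier, the forecaster reasoned that the ethylidene group next to C2 should stabilise whatever character develops there as the bond stretches. It thought the methyl group on C6 would help slightly as a donor. The forecaster argued that opening the small ring should be the main driving force, and it thought the nitrogen lone pair would ease the making of the cumulene. It still expected a real cost, since in the forecaster's view the sigma bond would have to be stretched a good way before the new pi bonds could pay back. For the breaking bond, the forecaster pictured a separation that should lie past a normal single bond yet short of a nonbonded contact. For the position of the saddle point, the forecaster judged that the geometry should sit roughly midway, and its guess was central.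

Now the calculation, geometry to begin with. The ring bond starts with a C6-C2 distance of 1.54 Å at the reactant end of the path. The saddle point has a C6-C2 distance of 2.08 Å at the transition state and a single imaginary frequency of 591i cm-1. A note on terms: by bond order is meant the Wiberg bond order in the IAO basis, by charge the IAO charge, at B3LYP-D3(BJ)/def2-SVP. The calculation gives a bond order of 0.50 for C6-C2 at the transition state, and C6-C2 stands at 52% of its change in bond order. Around the rest of the ring it gives a bond order of 1.38 for C5-C6, a bond order of 1.44 for C5-N4 and a bond order of 1.47 for N4-C2. On the course of the path, along the path the bonds change in one stage.

Then the energies, with the convention stated once: barriers are counted from the minimum at the reactant end of the path; unless something else is named they are given in electronic energy, in the gas phase, at ωB97M-V/def2-TZVP//B3LYP-D3(BJ)/def2-SVP. The calculation gives a 38.7 kcal/mol barrier in electronic energy above the minimum at the reactant end of the path at ωB97M-V/def2-TZVP//B3LYP-D3(BJ)/def2-SVP in the gas phase. For the whole step it gives a reaction energy of 3.1 kcal/mol in electronic energy between the minima at the two ends of the path at ωB97M-V/def2-TZVP//B3LYP-D3(BJ)/def2-SVP in the gas phase.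

Item by item. On the length of the breaking bond: the blind forecast of 2.15 Å for C6-C2 at the transition state came out 0.07 Å too long, which counts as a hit. On the position of the saddle point: the blind forecast that the transition state would be central holds: the saddle point is central. On the barrier: the blind forecast of 27.0 kcal/mol for the barrier in electronic energy above the minimum at the reactant end of the path at ωB97M-V/def2-TZVP//B3LYP-D3(BJ)/def2-SVP in the gas phase came out 11.7 kcal/mol too low.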